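`CC1(/[CH:3]=[N:5]/C)CO1.O=[CH2:1]`

Which bonds have to be made and broken among C3, N5, C1 and H1 in `CC1(/[CH:3]=[N:5]/C)CO1.O=[CH2:1]>>CC1([CH2:3][N:5](C)[CH:1]=O)CO1`? A class here gathers steps in which the same bonds change; in this step a carbon-hydrogen bond forms, a carbon-nitrogen bond forms, a carbon-hydrogen bond breaks and a carbon-nitrogen double bond becomes a single bond; its fellow members are steps that start from two molecules, from a public data set, recomputed here. Of a structure only the changing bonds, and which of them have an atom in common, decide on membership; 9 non-hydrogen atoms is the largest member's size.

What are the two molecules? One, `C/[N:5]=[CH:3]/C1(C)CO1`, is an imine. Its carbon C3 carries one hydrogen and is joined to a carbon of a three-membered epoxide ring. That ring carbon also bears a methyl group, and a methylene carbon and an oxygen complete the ring. The imine nitrogen N5 bears a methyl group. The partner, `[CH2:1]=O`, is formaldehyde: its carbon C1 carries a double bond to oxygen, the hydrogen H1 and one further hydrogen.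

What happens at each labelled atom? H1 changes partner: C1-H1 breaks and C3-H1 forms. N5 takes on a carbon: N5-C1 forms, joining the imine nitrogen to the formaldehyde carbon. C3-N5 drops to a single bond.

What shape do the reacting atoms take at the saddle point? There, C3, N5, C1 and H1 form a ring of four atoms.

What is new in the product, `C[N:5]([CH:1]=O)[CH2:3]C1(C)CO1`? It is a formamide: N5 now bears the formyl carbon C1 beside its methyl group and C3, and C3 is a methylene carbon holding the former H1.

In this class two molecules meet at the saddle point; level, geometries and harmonic frequencies: B3LYP-D3(BJ)/def2-SVP; ideal gases, 298.15 K, 1 atm each; barriers count from the separated molecules. Zero-point energy, thermal enthalpy and entropy all change on the way up; the first two changes, and minus the temperature times the third, make the electronic barrier a free energy of activation. This step's barrier goes from 44.0 kcal/mol in electronic energy to 55.9 kcal/mol in free energy: by +11.9 kcal/mol. By itself the entropy term is +12.7 kcal/mol: two molecules that moved freely are one unit at the saddle point, and that motion is now vibration.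

Among 31 steps of this class the correction runs from +10.3 kcal/mol to +13.1 kcal/mol in four cases of five, with +11.3 kcal/mol as its median; the step told here lies inside that range. For a further step of the class: its electronic barrier plus 11.3 kcal/mol, margin 1.8 kcal/mol: enough in at least four of five counted steps. Here: 44.0 kcal/mol plus 11.3 kcal/mol makes 55.3 kcal/mol, against 55.9 kcal/mol computed: 0.6 kcal/mol apart, inside the margin.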